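`CS[C:8]([O:9][CH2:1][C:7](c1ccc([N+](=O)[O-])cc1)=[CH2:2])=[S:3]`

What exactly is "the barrier" of this step, when one saddle point can be quoted as several different numbers?

Start with the ring of six atoms in which the bonds change: S3, C8, O9, C1, C7 and C2, in that order, with C2 reaching back to S3. The reaction as drawn is `CS[C:8]([O:9][CH2:1][C:7](c1ccc([N+](=O)[O-])cc1)=[CH2:2])=[S:3]>>CS[C:8](=[O:9])[S:3][CH2:2][C:7](c1ccc([N+](=O)[O-])cc1)=[CH2:1]`. On the left, S3 is doubly bonded to C8, and C8 also carries O9 and a sulfur bearing a methyl group. O9 leads to the methylene carbon C1, and C1 is attached to C7. C7 carries an aryl ring with a nitro group and is doubly bonded to the methylene end C2.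

Now read across the arrow. S3-C2 forms and O9-C1 breaks. C8-O9 rises to a double bond, and so does C1-C7. S3-C8 drops to a single bond, and so does C7-C2. The step drawn here, read from left to right, is a concerted [3,3] rearrangement of an O-allylic thiono compound to the S-allylic thiolo compound. In the calculation, the saddle point has this ring of six atoms as a chair.

That leaves two questions. How high does the saddle point stand above the reactant? And what becomes of that height when the same geometries are given other levels of theory?

We need a convention for any energy, so let us fix one: the level is ωB97M-V/def2-TZVP//B3LYP-D3(BJ)/def2-SVP in the gas phase and the energies are given in electronic energy, unless something else is named; a barrier is counted from the reactant at its lowest located minimum. For this step, the calculation finds a barrier of 28.9 kcal/mol in electronic energy above the reactant at its lowest located minimum at ωB97M-V/def2-TZVP//B3LYP-D3(BJ)/def2-SVP in the gas phase.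

Now keep the structures and change the level. Side by side, the barrier in electronic energy above the reactant at its lowest located minimum in the gas phase, always with the saddle point and the minima on both sides as optimised at B3LYP-D3(BJ)/def2-SVP, comes to 24.5 kcal/mol at B3LYP-D3(BJ)/def2-SVP, 28.4 kcal/mol at M06-2X/6-311+G(d,p), 29.3 kcal/mol at M06-2X/def2-TZVP, 29.8 kcal/mol at ωB97X-D/def2-TZVP and 28.9 kcal/mol at ωB97M-V/def2-TZVP.

Next, take each of three levels against the level that made the geometries. Set against B3LYP-D3(BJ)/def2-SVP, M06-2X/6-311+G(d,p)//B3LYP-D3(BJ)/def2-SVP raises the barrier, counted from the reactant at its lowest located minimum, by 3.9 kcal/mol, both in electronic energy in the gas phase. Going on to the next one, set against B3LYP-D3(BJ)/def2-SVP, M06-2X/def2-TZVP//B3LYP-D3(BJ)/def2-SVP raises the barrier, counted from the reactant at its lowest located minimum, by 4.8 kcal/mol, both in electronic energy in the gas phase. For the third, set against B3LYP-D3(BJ)/def2-SVP, ωB97X-D/def2-TZVP//B3LYP-D3(BJ)/def2-SVP raises the barrier, counted from the reactant at its lowest located minimum, by 5.3 kcal/mol, both in electronic energy in the gas phase.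

Finally, where does the step lead? The path has a reaction energy in electronic energy between the minima at the two ends of the path at B3LYP-D3(BJ)/def2-SVP in the gas phase that comes to -7.2 kcal/mol. It also has a reaction energy in electronic energy between the minima at the two ends of the path at ωB97M-V/def2-TZVP//B3LYP-D3(BJ)/def2-SVP in the gas phase that comes to -9.5 kcal/mol.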